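Take the reaction as drawn, `C[N:2]=[N+:7]=[N-:3].COC(=O)OC[C:5]#[CH:4]>>COC(=O)OC[c:5]1[n:2](C)[n:7][n:3][cH:4]1`, and find the bonds that have to be made: N2-C5 and N3-C4. Go through the labels on both sides and you will find no bond that has to be broken outright. Each of the new bonds joins a nitrogen to a carbon of the triple bond. As drawn, from left to right, this step is a 1,3-dipolar cycloaddition of an azide to an alkyne.

Start with the azide, `C[N:2]=[N+:7]=[N-:3]`. Walk along its chain with me: N2 carries the methyl group, N7 stands in the middle with a formal plus charge, and N3 stands at the end with a formal minus charge. Now the alkyne, `[CH:4]#[C:5]COC(=O)OC`. C5 is the inner carbon of the triple bond and bears the methylene group with the methyl carbonate attached, while C4 is the terminal carbon and bears the hydrogen. So the nitrogen with the methyl group goes to the substituted carbon, and the end nitrogen goes to the terminal carbon.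

Now look at the product, `COC(=O)OC[c:5]1[cH:4][n:3][n:7][n:2]1C`. It has a five-membered ring of three nitrogens and two carbons, and you can see the methyl group on a ring nitrogen next to the ring carbon that bears the side chain. C5-C4 is drawn as a triple bond in the alkyne and stands in that ring in the product, and you will find N7-N3 in the ring as well.

You need two conventions from here on. Unless something else is named, an energy here is an electronic energy at B3LYP-D3(BJ)/def2-SVP in the gas phase and a barrier is counted from the complex of the two partners. Also, the bond orders are of Wiberg's kind, in the IAO basis.

Take N3-C4 and N2-C5 now, and read off the distances between those atoms: at 2% of the stretch of the path in which the bonds change, the electronic energy at B3LYP-D3(BJ)/def2-SVP in the gas phase is 13.1 kcal/mol above the complex of the two partners, with N2-C5 at 2.47 Å (bond order 0.07), N3-C4 at 2.49 Å (0.08).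

Where does the transition state lie? 31% of the stretch of the path in which the bonds change lies before the transition state. And how far have the two forming bonds come there? At the transition state the two forming bonds stand, on average, at 22% of their change in bond order; under 40% counts as early and over 60% as late, so it is early; the per cent of the stretch measures something else, the place on the way. How high is it? The climb comes out as a barrier of 19.8 kcal/mol at B3LYP-D3(BJ)/def2-SVP in the gas phase, in electronic energy, above the complex of the two partners. Beside that value stands a barrier of 23.2 kcal/mol at ωB97M-V/def2-TZVP//B3LYP-D3(BJ)/def2-SVP in the gas phase, in electronic energy, above the complex of the two partners. The path runs in one stage.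

Look once more at N2-C5 and N3-C4: at 75% of the stretch of the path in which the bonds change, the electronic energy at B3LYP-D3(BJ)/def2-SVP in the gas phase is 20.0 kcal/mol below the complex of the two partners, with N2-C5 at 1.75 Å (bond order 0.88), N3-C4 at 1.57 Å (1.04).

The path goes on beyond the point at 75% of that stretch: the energy there is still 51.7 kcal/mol above the minimum at the product end of the path. The calculation gives a -71.7 kcal/mol reaction energy at B3LYP-D3(BJ)/def2-SVP in the gas phase, in electronic energy, between the minima at the two ends of the path.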